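The forecaster's first thought on seeing `CO[C:1](C)([CH3:3])[CH3:2]` and `[O:5]=[CH:6]O` was that a methyl group handed from one carbon to another should be very costly. The forecaster reasoned that C3 would have to be bound to both C1 and C6 at once, and that a saturated carbon would offer poor overlap for such an arrangement. Two substituents were then weighed against each other. The forecaster argued that the methoxy group on C1 should help somewhat by stabilising positive charge there. The forecaster judged that the hydroxyl group on C6 would make that carbon a poorer target for the incoming methyl group. From these considerations it expected a very high barrier, eased only in part by the methoxy group.

On geometry, the forecaster thought that the support given to C1 by the methoxy group should let the bond between C3 and C1 stretch a long distance at the transition state. The forecaster pictured negative charge developing on O5 that would pull on H2, and it expected the bond between H2 and C2 to be visibly stretched. The forecaster concluded that a strongly broken carbon-carbon bond and an unfavourable energy balance should make the transition state late.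

What the drawn structures themselves say can be set down briefly. In the whole reaction, `O[CH:6]=[O:5].CO[C:1](C)([CH3:3])[CH3:2]>>CO[C:1](C)=[CH2:2].O[CH:6]([OH:5])[CH3:3]`, two bonds are made and two are given up. C6-C3 forms and O5-H2 forms. C3-C1 breaks and H2-C2 breaks. The products are `[CH2:2]=[C:1](C)OC` and `[CH3:3][CH:6](O)[OH:5]`. The reacting atoms C1, C2, H2, O5, C6 and C3 form a ring of six atoms at the transition state.

The RGD1 data set reports no path followed from this saddle point at a DFT level; it assigned the saddle point to this reaction with a trained classifier. The saddle point and the energies are the set's: electronic energies at B3LYP-D3/TZVP in the gas phase, each side as the set optimised it, each molecule on its own. Ours, at B3LYP-D3(BJ)/def2-SVP on the set's geometries, are the bond orders (Wiberg, IAO basis) and the IAO charges.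

The carbon-carbon bond that is given up is taken up at the saddle point. The optimised structure has a C3-C1 distance of 2.69 Å at the transition state, and the forecast of 2.30 Å for C3-C1 came out 0.39 Å too short. The corresponding bond index is a bond order of 0.28 for C3-C1. Next comes the bond from C2 to the hydrogen. Here the geometry shows an H2-C2 distance of 1.13 Å; the forecast of 1.30 Å for H2-C2 came out 0.17 Å too long. A direct comparison of the two breaking bonds is available: the bond order of H2-C2 at the transition state, 0.78, is larger than that of C3-C1, 0.28.

The two forming bonds complete the ring. The methyl carbon and the carbonyl carbon stand at a C6-C3 distance of 2.11 Å at the transition state, while oxygen and hydrogen show an O5-H2 distance of 1.71 Å. In terms of bond order, the bond order of O5-H2 at the transition state, 0.12, is smaller than that of C6-C3, 0.46.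

These indices can be expressed as shares of each bond's change between reactant and product. For the methyl transfer, C3-C1 stands at 72% of its change in bond order at the transition state, and C6-C3 stands at 46% of its change in bond order. For the hydrogen transfer, H2-C2 stands at 19% of its change in bond order, and O5-H2 stands at 14% of its change in bond order. Across the set, on average the four forming and breaking bonds stand at 38% of their change in bond order. As to the position of the saddle point between the two sides, the blind forecast that the transition state would be late does not hold: the transition state is early.

The energies remain. The balance between the two sides is a reaction energy that comes to 21.5 kcal/mol. For the back reaction the data set implies a reverse barrier above the separate products that comes to 59.1 kcal/mol. In the forward direction the calculation gives an 80.5 kcal/mol barrier above the separate reactants, and the blind forecast of 92.0 kcal/mol for the barrier came out 11.5 kcal/mol too high. A second calculation, at the more reliable ωB97M-V/def2-TZVP//B3LYP-D3(BJ)/def2-SVP and with each molecule at its lowest located minimum, gives this step a forward barrier of 94.1 kcal/mol.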